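`CC(C)[C:4]#[N+:7][O-:1].CC[C:9]#[C:8]C`

You are looking at one change: the ethyl group on C9 of the alkyne is replaced by a bromo group, and everything else stays as it was. Here is the ethyl member as drawn: `CC(C)[C:4]#[N+:7][O-:1].CC[C:9]#[C:8]C>>CC[c:9]1[o:1][n:7][c:4](C(C)C)[c:8]1C`. Now the bromo member: `CC(C)[C:4]#[N+:7][O-:1].C[C:8]#[C:9]Br>>CC(C)[c:4]1[n:7][o:1][c:9](Br)[c:8]1C`. In both, the alkyne meets the same partner, `CC(C)C#[N+][O-]`.

Read the labels with me. C4-C8 forms and O1-C9 forms, and the new ring has five atoms: O1, N7, C4, C8 and C9. Where does the varied group sit? Directly on C9, an atom that receives one of the two new bonds. C8, the other alkyne carbon, carries a methyl group in both members.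

So what do you want to know? Does the barrier change with this group, and in which direction? Does the transition state differ at O1-C9, the bond on the carbon that bears the group? And what about C4-C8?

Let us take the energy question. Unless something else is named, barriers are counted from the separated molecules and given in electronic energy, in the gas phase, at ωB97M-V/def2-TZVP//B3LYP-D3(BJ)/def2-SVP. Now compare the two members: going from the bromo member to the ethyl member lowers the barrier in electronic energy above the separated molecules at ωB97M-V/def2-TZVP//B3LYP-D3(BJ)/def2-SVP in the gas phase by 1.1 kcal/mol, from 18.0 kcal/mol to 16.9 kcal/mol.

Next, the transition states, and here you need a definition: by bond order is meant the Wiberg bond order in the IAO basis, at B3LYP-D3(BJ)/def2-SVP. Start with O1-C9, then go on to C4-C8. How long is each bond, and how far has it come? The two members are about the same in the C4-C8 distance, the O1-C9 distance, the share of its change in bond order that C4-C8 has made and the share of its change in bond order that O1-C9 has made, all at the transition state.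

Which of the two new bonds has come further within each structure? At the transition state of the bromo member, C4-C8 and O1-C9 are about equally far along, and C4-C8 and O1-C9 are about equally far along at the transition state of the ethyl member. Where on the path do these structures stand? The transition state is early in both members.

Now turn to the end of the step, with the ring closed. The reaction energy in electronic energy between the separate, relaxed molecules of the two sides at ωB97M-V/def2-TZVP//B3LYP-D3(BJ)/def2-SVP in the gas phase for the bromo member, -85.0 kcal/mol, is lower than that for the ethyl member, -82.6 kcal/mol.

And what do the two barriers look like at the level of the geometries themselves? The barrier in electronic energy above the separated molecules at B3LYP-D3(BJ)/def2-SVP in the gas phase for the bromo member, 13.9 kcal/mol, is higher than that for the ethyl member, 12.6 kcal/mol.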